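The forecaster could see the two reactants, `C/[CH:6]=[CH:9]\O` and `C[C:2](N)=[C:3](C)[CH3:7]`, the single product `C[C:2](N)([C:3](C)=[CH2:7])[CH:6](C)[CH2:9]O`, and the list of bonds that change. It could see no length, no bond order and no energy of the calculation. As drawn, C2 carries an amino group and a methyl group and is double-bonded to C3. C3 carries the methyl carbon C7, and H7 sits on C7. In the other reactant C6 carries a methyl group and C9 the hydroxyl group. Between reactants and product, C2-C6 forms, H7-C9 forms and C7-H7 breaks. In the same comparison C2-C3 drops to a single bond, C7-C3 rises to a double bond and C9-C6 drops to a single bond. The six reacting atoms H7, C7, C3, C2, C6 and C9 make up a ring at the saddle point.

The forecaster reasoned that the substituents pull in opposite directions. It thought that the amino group polarises its double bond so that C2 is the more electrophilic end, and it thought that this end suits a nucleophilic C6. The forecaster argued that the oxygen on C9 should help that carbon to take up the hydrogen. Against this, the forecaster judged both partners to be rich in electrons, so it expected a poor orbital pairing. It also expected the four carbon and nitrogen neighbours that C2 acquires to make the approach of C6 costly. The barrier should therefore stand above that of an activated case of the same reaction type. For the geometry, the forecaster pictured C2-C6 as only partly made and somewhat stretched. The hydrogen was expected to sit roughly between its two carbons but closer to C7. The forecaster concluded that the transition state would be central.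

The RGD1 data set gives the saddle point and the energies: electronic energies at B3LYP-D3/TZVP in the gas phase, each side as the set optimised it, each molecule on its own. Ours, on the set's geometries, are the bond orders (Wiberg, IAO basis) and the IAO charges, at B3LYP-D3(BJ)/def2-SVP. The set assigned the saddle point to this reaction with a trained classifier, and it reports no path followed from it at a DFT level.

The geometry comes before the energies. In the optimised saddle point the new carbon-carbon contact appears as C2-C6 at 2.47 Å at the transition state. For this distance, the forecast of 2.18 Å for C2-C6 is 0.29 Å shorter than the calculated value. The bond that gives up the hydrogen appears as C7-H7 at 1.51 Å, and the forecast of 1.36 Å for C7-H7 is 0.15 Å shorter than the calculated value and counts as a hit. The receiving side shows H7-C9 at 1.27 Å. The hydrogen thus sits closer to C9, so the guess that it would be closer to C7 does not hold.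

The bond orders describe the same picture bond by bond: C7-H7 has made 63% of its change in bond order, and H7-C9 has made 60% of its change in bond order. For the carbon-carbon bond, C2-C6 has made 31% of its change in bond order. The three bonds that only change their order appear as C7-C3 with a bond order of 1.38, C2-C3 with a bond order of 1.39 and C9-C6 with a bond order of 1.32. Averaged over the ring, the three forming and breaking bonds have made 51% of their change in bond order on average. On the position of the saddle point between the two sides: the blind forecast that the transition state would be central holds: the transition state is central.

The energies close the account. The product side stands at a reaction energy of -11.6 kcal/mol. The back reaction has a reverse barrier of 52.0 kcal/mol above the product. In the forward direction the data set has a barrier above the separate reactants that comes to 40.5 kcal/mol. The blind forecast of 32.0 kcal/mol for the barrier lies 8.5 kcal/mol under the calculated value.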